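`Clc1cc[n:6]cc1.N#C[CH2:7][Br:8]`

Let us start with what is on the board. On the left we have a six-membered ring with one nitrogen, N6, and a chlorine on the ring carbon opposite it. Beside it stands a small chain: C7 is a methylene carbon that carries a cyano group on one side and Br8 on the other. Written out, the step we want to think through is `Clc1cc[n:6]cc1.N#C[CH2:7][Br:8]>>N#C[CH2:7][n+:6]1ccc(Cl)cc1.[Br-:8]`. The new bond N6-C7 forms and C7-Br8 breaks. On the right, N6 carries a formal positive charge and Br8 has left as bromide.

The step drawn here, read from left to right, is a Menshutkin-type alkylation of an azine or azole at nitrogen by an alkyl halide.

Before we look at any number, let us hear what a forecaster made of these groups. The forecaster reasoned that the cyano group on C7 would spread the negative charge building on that carbon and make this bromide react faster than an unactivated one. The chlorine should make the lone pair on N6 less available and push the barrier back up. Those two pulls on the barrier were expected to offset each other. The forecaster argued that the chlorine would leave the cation less well stabilised and trim the energy released. The polar continuum should stabilise the separated cation and anion enough to make the step moderately downhill.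

Now we need to agree on our terms. Here the level is ωB97M-V/def2-TZVP//B3LYP-D3(BJ)/ma-def2-SVP (with p functions on hydrogen) in a conductor-like polarizable continuum model of acetonitrile, energies are told in electronic energy and a barrier is measured from the separated molecules, save where something else is named; the geometries were optimised in that medium too.

For the passage of N6 onto C7, the calculation gives an 18.6 kcal/mol barrier in electronic energy above the separated molecules at ωB97M-V/def2-TZVP//B3LYP-D3(BJ)/ma-def2-SVP (with p functions on hydrogen) in a conductor-like polarizable continuum model of acetonitrile. On the height of this saddle point, the blind forecast of 18.0 kcal/mol for the barrier in electronic energy above the separated molecules at ωB97M-V/def2-TZVP//B3LYP-D3(BJ)/ma-def2-SVP (with p functions on hydrogen) in a conductor-like polarizable continuum model of acetonitrile turned out 0.6 kcal/mol too low, which counts as a hit.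

That is one number for this saddle point, and we now walk through the kinds of energy, starting from the bare electronic energy. Zero-point energy comes first, with a 19.1 kcal/mol barrier in electronic energy with zero-point energy above the separated molecules at ωB97M-V/def2-TZVP//B3LYP-D3(BJ)/ma-def2-SVP (with p functions on hydrogen) in a conductor-like polarizable continuum model of acetonitrile. The enthalpy of activation is the enthalpy difference between the saddle point and the separated molecules, with the zero-point energy and the thermal energy of motion included. On the board we now write a 19.3 kcal/mol barrier in enthalpy above the separated molecules at ωB97M-V/def2-TZVP//B3LYP-D3(BJ)/ma-def2-SVP (with p functions on hydrogen) in a conductor-like polarizable continuum model of acetonitrile. Free energy enters with a 29.6 kcal/mol barrier in free energy (harmonic, 1 atm) above the separated molecules at ωB97M-V/def2-TZVP//B3LYP-D3(BJ)/ma-def2-SVP (with p functions on hydrogen) in a conductor-like polarizable continuum model of acetonitrile. Changing the treatment of the low modes brings a 31.0 kcal/mol barrier in free energy (low modes after Grimme, 1 atm) above the separated molecules at ωB97M-V/def2-TZVP//B3LYP-D3(BJ)/ma-def2-SVP (with p functions on hydrogen) in a conductor-like polarizable continuum model of acetonitrile. Moving the standard state gives a 27.7 kcal/mol barrier in free energy (harmonic, 1 M) above the separated molecules at ωB97M-V/def2-TZVP//B3LYP-D3(BJ)/ma-def2-SVP (with p functions on hydrogen) in a conductor-like polarizable continuum model of acetonitrile. The same change, applied to the low-mode treatment, brings a 29.1 kcal/mol barrier in free energy (low modes after Grimme, 1 M) above the separated molecules at ωB97M-V/def2-TZVP//B3LYP-D3(BJ)/ma-def2-SVP (with p functions on hydrogen) in a conductor-like polarizable continuum model of acetonitrile.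

Next we go back to electronic energy and change the functional on fixed structures. Keeping the structures of the saddle point and of the minima on both sides as B3LYP-D3(BJ)/ma-def2-SVP (with p functions on hydrogen) gave them, the barrier in electronic energy above the separated molecules in a conductor-like polarizable continuum model of acetonitrile is 10.7 kcal/mol at B3LYP-D3(BJ)/ma-def2-SVP (with p functions on hydrogen), 14.5 kcal/mol at PBE0-D3(BJ)/def2-TZVP, 19.0 kcal/mol at ωB97X-D/def2-TZVP and 18.6 kcal/mol at ωB97M-V/def2-TZVP.

One last variation remains for us to walk through. Going from the gas phase to a conductor-like polarizable continuum model of dichloromethane at B3LYP-D3(BJ)/ma-def2-SVP (with p functions on hydrogen), both on the geometries optimised in a conductor-like polarizable continuum model of acetonitrile, in electronic energy, lowers the barrier, counted from the separated molecules, by 5.1 kcal/mol. The medium of the geometry comes next: going from the gas phase to a conductor-like polarizable continuum model of acetonitrile at B3LYP-D3(BJ)/ma-def2-SVP (with p functions on hydrogen), both on the geometries optimised in a conductor-like polarizable continuum model of acetonitrile, in electronic energy, lowers the barrier, counted from the separated molecules, by 5.8 kcal/mol. One more continuum remains, and going from the gas phase to a conductor-like polarizable continuum model of water at B3LYP-D3(BJ)/ma-def2-SVP (with p functions on hydrogen), both on the geometries optimised in a conductor-like polarizable continuum model of acetonitrile, in electronic energy, lowers the barrier, counted from the separated molecules, by 6.0 kcal/mol.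

Now we follow the path past the saddle point to where the step leads. The path ends at a -14.4 kcal/mol reaction energy in electronic energy between the minima at the two ends of the path at ωB97M-V/def2-TZVP//B3LYP-D3(BJ)/ma-def2-SVP (with p functions on hydrogen) in a conductor-like polarizable continuum model of acetonitrile. The geometry's own level gives a -18.6 kcal/mol reaction energy in electronic energy between the minima at the two ends of the path at B3LYP-D3(BJ)/ma-def2-SVP (with p functions on hydrogen) in a conductor-like polarizable continuum model of acetonitrile. The separated molecules give a -10.2 kcal/mol reaction energy in electronic energy between the separate, relaxed molecules of the two sides at ωB97M-V/def2-TZVP//B3LYP-D3(BJ)/ma-def2-SVP (with p functions on hydrogen) in a conductor-like polarizable continuum model of acetonitrile. The blind forecast of -8.0 kcal/mol for the reaction energy in electronic energy between the separate, relaxed molecules of the two sides at ωB97M-V/def2-TZVP//B3LYP-D3(BJ)/ma-def2-SVP (with p functions on hydrogen) in a conductor-like polarizable continuum model of acetonitrile turned out 2.2 kcal/mol too high.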